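Look at the two molecules as drawn before you think of any energy. The diene `[CH2:8]=[CH:6]/[CH:4]=[CH:9]/C` carries a methyl group on its terminal carbon C9, while the other end, C8, is a plain methylene. The dienophile `N#C/[CH:7]=[CH:2]/C#N` has one cyano group on C7 and one on C2, on opposite sides of the double bond. What has to happen? C8-C7 forms and C9-C2 forms. C6-C4 rises to a double bond, while C8-C6, C4-C9 and C7-C2 drop to single bonds. The product is `C[C@H]1C=CC[C@@H](C#N)[C@@H]1C#N`.

How high would you put the climb from the structures alone? The forecaster reasoned that the two cyano groups make the dienophile a very reactive partner. It reasoned that the methyl group is a weak donor that should improve the orbital match. Against this it expected a cost from the substituents near the forming bonds and from the diene having to reach its reactive shape. For the reaction energy, the forecaster argued that trading two pi bonds for two sigma bonds should release a great deal of energy.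

Now you need a convention: energies are given in electronic energy at ωB97M-V/def2-TZVP//B3LYP-D3(BJ)/def2-SVP in the gas phase, unless something else is named, and a barrier is counted from the separated molecules. With that settled, the saddle point stands at a 14.6 kcal/mol barrier in electronic energy above the separated molecules at ωB97M-V/def2-TZVP//B3LYP-D3(BJ)/def2-SVP in the gas phase. The blind forecast of 15.0 kcal/mol for the barrier in electronic energy above the separated molecules at ωB97M-V/def2-TZVP//B3LYP-D3(BJ)/def2-SVP in the gas phase lies 0.4 kcal/mol over the calculated value and counts as a hit. The far side of the path comes out as a reaction energy of -47.2 kcal/mol in electronic energy between the separate, relaxed molecules of the two sides at ωB97M-V/def2-TZVP//B3LYP-D3(BJ)/def2-SVP in the gas phase. On that quantity, the blind forecast of -40.0 kcal/mol for the reaction energy in electronic energy between the separate, relaxed molecules of the two sides at ωB97M-V/def2-TZVP//B3LYP-D3(BJ)/def2-SVP in the gas phase lies 7.2 kcal/mol over the calculated value.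

From where else can you count? The two partners form a complex, and from it the same saddle point shows a 16.9 kcal/mol barrier in electronic energy above the complex of the two partners at ωB97M-V/def2-TZVP//B3LYP-D3(BJ)/def2-SVP in the gas phase. At the geometry's own level, counted from the complex of the two partners the barrier in electronic energy at B3LYP-D3(BJ)/def2-SVP in the gas phase is 4.0 kcal/mol higher than counted from the separated molecules. The depth of the complex is no sharp number here: in a double-zeta basis close partners borrow each other's basis functions, and that lowers both the complex and the transition state by a few kcal/mol against the separated molecules.

What do other levels make of the same geometries? Side by side, keeping the structures of the saddle point and of the minima on both sides as B3LYP-D3(BJ)/def2-SVP gave them, the barrier in electronic energy above the separated molecules in the gas phase is 9.2 kcal/mol at B3LYP-D3(BJ)/def2-SVP, 19.2 kcal/mol at B3LYP/6-31G(d), 13.6 kcal/mol at M06-2X/def2-TZVP, 7.0 kcal/mol at PBE0-D3(BJ)/def2-SVP and 14.6 kcal/mol at ωB97M-V/def2-TZVP. Take one shift as an example: in electronic energy in the gas phase, the change from B3LYP-D3(BJ)/def2-SVP to B3LYP/6-31G(d)//B3LYP-D3(BJ)/def2-SVP raises the barrier, counted from the separated molecules, by 10.1 kcal/mol.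

And a solvent around it? For the polar medium, going from the gas phase to the SMD (solvation model based on density) continuum model of acetonitrile at B3LYP-D3(BJ)/def2-SVP, in electronic energy, moves the barrier, counted from the separated molecules, by 0.6 kcal/mol, which counts as about the same. For the other one, going from the gas phase to the SMD (solvation model based on density) continuum model of toluene at B3LYP-D3(BJ)/def2-SVP, in electronic energy, moves the barrier, counted from the separated molecules, by 0.4 kcal/mol, which counts as about the same.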